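Question: for the rearrangement `CC(C)C[CH2:7][N+:3]#[C-:4]>>CC(C)C[CH2:7][C:4]#[N:3]`, how does the computed barrier depend on the level at which the energy is evaluated?

Start with the structures as drawn. In `[C-:4]#[N+:3][CH2:7]CC(C)C` the methylene carbon C7 is bonded to N3, which carries a formal positive charge and is triply bonded to the terminal carbon C4, which carries a formal negative charge. On its other side C7 is joined to a further methylene group, and that one to a carbon bearing two methyl groups. In `CC(C)C[CH2:7][C:4]#[N:3]` the same alkyl chain hangs on C4, N3 is the terminal atom, and no formal charges remain. The alkyl chain is drawn the same on both sides. Two bonds change: C7-N3 breaks, and C7-C4 forms. The triple bond between N3 and C4 is drawn as a triple bond in both structures. The alkyl group thus passes from one end of the two-atom unit to the other in the same step.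

The saddle point and the minima on both sides of it were optimised at B3LYP-D3(BJ)/def2-SVP in the gas phase; each of the other levels is a single point on those structures. As a convention, energies are given in electronic energy at B3LYP-D3(BJ)/def2-SVP in the gas phase, unless something else is named, and a barrier is counted from the minimum at the reactant end of the path.

What does leaving the level of the geometry do to the barrier? Which way does each change go, and by how much? The levels are taken by name: the same method without its dispersion term comes at the start, then the two levels with the triple-zeta basis set.

For the level without the dispersion term, in electronic energy in the gas phase, the change from B3LYP-D3(BJ)/def2-SVP to B3LYP/def2-SVP//B3LYP-D3(BJ)/def2-SVP moves the barrier, counted from the minimum at the reactant end of the path, by 0.2 kcal/mol, which counts as about the same. For the next level on the same structures, in electronic energy in the gas phase, the change from B3LYP-D3(BJ)/def2-SVP to M06-2X/def2-TZVP//B3LYP-D3(BJ)/def2-SVP lowers the barrier, counted from the minimum at the reactant end of the path, by 4.3 kcal/mol. For the last of the three, in electronic energy in the gas phase, the change from B3LYP-D3(BJ)/def2-SVP to ωB97M-V/def2-TZVP//B3LYP-D3(BJ)/def2-SVP lowers the barrier, counted from the minimum at the reactant end of the path, by 5.5 kcal/mol.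

How high, then, is the barrier itself at each level? In the same order, keeping the structures of the saddle point and of the minima on both sides as B3LYP-D3(BJ)/def2-SVP gave them, the barrier in electronic energy above the minimum at the reactant end of the path in the gas phase is 43.2 kcal/mol at B3LYP-D3(BJ)/def2-SVP, 43.4 kcal/mol at B3LYP/def2-SVP, 38.8 kcal/mol at M06-2X/def2-TZVP and 37.7 kcal/mol at ωB97M-V/def2-TZVP.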